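Cyclopropyl member: `C1CC1[NH+:6](C1CC1)[BH3-:7].C[CH:5]=[O:1]>>C1CC1[N:6](C1CC1)[BH2:7].C[CH2:5][OH:1]`

Ethyl member: `CC[NH+:6](CC)[BH3-:7].C[CH:5]=[O:1]>>CC[N:6](CC)[BH2:7].C[CH2:5][OH:1]`

One class holds both reactions shown: taken from left to right as drawn, either one is a transfer of two hydrogens from an amine borane to a carbonyl group.

One change separates the two drawings: the cyclopropyl member has two cyclopropyl groups on N6, and the ethyl member has two ethyl groups there.

Left-hand side, for both members: an amine borane and acetaldehyde. In the amine borane, N6 is bonded to B7 and has four bonds in all: the two varied groups, B7 and H6. N6 carries the formal plus charge. B7 carries the formal minus charge and three hydrogens, one of them H7. In acetaldehyde, C5 is double-bonded to O1.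

Right-hand side, for both members: an aminoborane and ethanol. The aminoborane is uncharged as drawn, N6 now has three bonds, and B7 keeps two hydrogens.

New on the right: H6-O1 and H7-C5, so two bonds form. Gone from the left: H6-N6 and B7-H7, so two bonds break. C5-O1 drops to a single bond.

Where the varied groups sit: directly on N6 on both sides, and N6 is one of the atoms whose bonds change. On the left their nitrogen is formally charged; on the right it is neutral.

Only the medium changes; the reaction energies stay electronic and at B3LYP-D3(BJ)/def2-SVP; structures are not part of the comparison: reactants and products are the gas-phase ones in both media; reaction energies are ranked with their signs, the more negative being the lower, and not ranked at 1.0 kcal/mol or less apart; one definition serves both members: right-hand side less left-hand side, taken between the separate, relaxed molecules of the two sides.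

In the gas phase, -21.2 kcal/mol is computed as the reaction energy of the cyclopropyl member, -19.1 kcal/mol as that of the ethyl member: a difference of 2.1 kcal/mol, and the cyclopropyl member lies lower.

For the reaction energy in a conductor-like polarizable continuum model of acetonitrile the calculation returns -12.3 kcal/mol for the cyclopropyl member and -11.5 kcal/mol for the ethyl member: too close to call, the difference being 0.8 kcal/mol.

The ethyl member's reaction energy less the cyclopropyl member's equals the energy of an exchange on paper, in which the ethyl member's reaction runs forwards and the cyclopropyl member's backwards.

Between the gas phase and the conductor-like model of acetonitrile the shifts in reaction energy are +8.9 kcal/mol for the cyclopropyl member, +7.6 kcal/mol for the ethyl member; the difference reads +2.1 kcal/mol in the gas phase and +0.8 kcal/mol in the conductor-like model of acetonitrile and so changes by 1.3 kcal/mol.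

The count for this class covers 271 pairs built from 249 reactions: a pair's difference changes by a median of 0.6 kcal/mol, against 10.4 kcal/mol for a reaction energy alone, both as sizes; in eight pairs out of ten the change is 1.3 kcal/mol or less; a lower member is named in the gas phase in 198 pairs; in the conductor-like model of acetonitrile that member stays lower in 183, gives way in 1, and the call is too close in 14; this pair is part of that count.

Looking ahead to the next pair of this class, the difference in the gas phase is kept as the estimate in the conductor-like model of acetonitrile, with 1.3 kcal/mol either way covering eight cases out of ten; the ranking is kept in 183 of 198 ranked pairs; the 0.6 kcal/mol of a difference compares with 10.4 kcal/mol for a reaction energy on its own: at least double; whether the continuum model is right in itself, these counts do not say.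

In this pair the difference changes by 1.3 kcal/mol, within the rule's 1.3 kcal/mol; and a ranking is possible in the gas phase (the cyclopropyl member lower) but not in the conductor-like model of acetonitrile.

How often such an estimate holds was counted on some computed cases of the class; for further cases it may hold less often.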